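`CCC/[CH:8]=[CH:2]/[CH2:6][O:3][C:1](C)=[CH2:9]`

Reading the structures as drawn, two groups sit on the reacting atoms: a methyl group on C1 and a propyl group on C8. C1 is the vinyl carbon that holds O3, and C9, the other end of that double bond, is a bare methylene end. On the far side of O3 stands C6, a methylene, and next to it C2, which carries one hydrogen. C8 carries one hydrogen and the propyl chain, and the C2-C8 double bond is drawn with C6 and the propyl chain trans across it. The starting ether is `C=C(C)OC/C=C/CCC`, with labels `CCC/[CH:8]=[CH:2]/[CH2:6][O:3][C:1](C)=[CH2:9]`. The six atoms C9, C1, O3, C6, C2 and C8 make one open chain, with C9 and C8 at its two ends. The whole change reads `CCC/[CH:8]=[CH:2]/[CH2:6][O:3][C:1](C)=[CH2:9]>>CCC[C@@H:8]([CH2:9][C:1](C)=[O:3])[CH:2]=[CH2:6]`. In this step C9-C8 forms as a new carbon-carbon bond and O3-C6 breaks, and at the transition state the reacting atoms form a ring of six atoms in a boat shape. C1-O3 rises to a double bond, and C6-C2 rises to a double bond. C9-C1 drops to a single bond, and C2-C8 drops to a single bond. The product is the open-chain ketone `C=C[C@@H](CCC)CC(C)=O`, with labels `CCC[C@@H:8]([CH2:9][C:1](C)=[O:3])[CH:2]=[CH2:6]`. O3 is now the carbonyl oxygen on C1, and the methyl group stays on C1, which makes this a methyl ketone. C9 is a methylene between the carbonyl carbon C1 and C8. C8 keeps its propyl group and its hydrogen, and with C9 and C2 as its other two neighbours it is a stereocentre, drawn as one configuration. C2 and C6 form the vinyl group on C8, with C6 as its methylene end.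

For this reaction's class there is a card, counted over 42 reactions that we computed ourselves; as drawn, each is a Claisen-type [3,3]-sigmatropic rearrangement of an allyl vinyl or allyl aryl ether, sulfide or amine, and each has a path that joins its two ends; all of them are computed here along the path that passes through a boat-shaped saddle point, start from a 2,6-disubstituted allyl vinyl ether, and vary in the (E) group on the end carbon of the allyl part, with a methyl group on the oxygen-bearing vinyl carbon. The level is ωB97M-V/def2-TZVP//B3LYP-D3(BJ)/def2-SVP in the gas phase, the energies are electronic, and a barrier counts from the minimum at the reactant end of the path. On the card the middle eight tenths of the barriers run from 33.7 kcal/mol to 35.5 kcal/mol, around a median of 34.9 kcal/mol. Tried on its own members, each left out in turn, the median of the others misses the calculated barrier by 0.5 kcal/mol on the mean; 98% of these estimates lie within two kcal/mol. This reaction's own estimate, made without it, is 35.0 kcal/mol. Its calculated barrier is 34.9 kcal/mol. Against the card's middle eight tenths this barrier lies inside the span. The estimate came out 0.1 kcal/mol too high, a miss smaller than the card's mean error of 0.5 kcal/mol. At the saddle point, C9-C8: between 2.38 Å and 2.45 Å in eight of ten of the card's reactions, 2.42 Å by the card's estimate, 2.41 Å in the calculation; O3-C6: between 1.93 Å and 2.02 Å in eight of ten of the card's reactions, 1.97 Å by the card's estimate, 1.96 Å in the calculation. Judged by how far the bond changes have come, the transition state is central.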